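In the first reactant, `C=C/[CH:9]=[N+:6](/C)[O-:4]`, C9 bears a vinyl group and one hydrogen and stands doubly bonded to N6; N6 bears a methyl group and O4, with a formal positive charge on N6 and a formal negative charge on O4. The second reactant, `FC(F)[C:1](C(F)(F)F)=[O:8]`, is a ketone: C1 is doubly bonded to O8 and bears a difluoromethyl group and a trifluoromethyl group. The product side shows one molecule, `C=C[C@@H:9]1[N:6](C)[O:4][C@:1](C(F)F)(C(F)(F)F)[O:8]1`. The step drawn here, read from left to right, is a 1,3-dipolar cycloaddition of a nitrone to a carbonyl group. Two bonds form: C9-O8 joins the carbon end of the nitrone to the carbonyl oxygen, and O4-C1 joins the nitrone oxygen to the carbonyl carbon. C9-N6 drops to a single bond, and O8-C1 drops to a single bond. The product contains a five-membered ring made up of two carbon atoms, two oxygen atoms and one nitrogen atom. The formal charges of the nitrone are gone from the product as drawn. In the product, C9 bears the vinyl group, one hydrogen, N6 and O8, while C1 bears O4, O8, the difluoromethyl group and the trifluoromethyl group. Both C9 and C1 are stereocentres, each drawn with a defined configuration. By reaction energy is meant the difference between the separate, relaxed molecules of the two sides; all energies are electronic energies in the gas phase; only the level of the energy changes: the geometries are those of B3LYP-D3(BJ)/def2-SVP. This step's reaction energy is -20.6 kcal/mol at B3LYP-D3(BJ)/def2-SVP and -11.9 kcal/mol at B3LYP-D3(BJ)/def2-TZVP; that is a shift of +8.7 kcal/mol. In this class, with 36 steps counted, the shift has its median at +7.9 kcal/mol; +5.9 kcal/mol to +9.0 kcal/mol holds eight of ten; this step, one of those counted, lies inside that span. On a further step of the class, the class's rule gives its reaction energy at B3LYP-D3(BJ)/def2-TZVP as the one at B3LYP-D3(BJ)/def2-SVP plus 7.9 kcal/mol, with a margin of 2.0 kcal/mol (how far the span above reaches from its median); the margin tells how well the one level can stand in for the other in this class, not how accurate either is. For this step the rule yields -20.6 kcal/mol plus 7.9 kcal/mol, that is -12.7 kcal/mol; at B3LYP-D3(BJ)/def2-TZVP the calculation gives -11.9 kcal/mol; 0.8 kcal/mol apart, inside the margin. For steps of this kind the more reliable ωB97M-V/def2-TZVP puts the reaction energy about 12 kcal/mol lower than B3LYP-D3(BJ)/def2-TZVP does, which would make it about -24 kcal/mol for this step.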